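In `Clc1ccc([N:4]=[N+:3]=[N-:5])cc1.O=[N+]([O-])[C:6]1=[CH:2]CCC1>>O=[N+]([O-])[C@@:6]12CCC[C@@H:2]1[N:4](c1ccc(Cl)cc1)[N:3]=[N:5]2`, the reacting atoms carry different neighbours. C6, one end of the ring double bond, bears the nitro group, while C2, the other end, bears a hydrogen. The ring of the alkene has five members. On the azide, N4 is the nitrogen attached to the chlorophenyl ring, N3 is the central nitrogen and N5 is the terminal nitrogen, with nothing further attached. As drawn, from left to right, this step is a 1,3-dipolar cycloaddition of an azide to an alkene. Two bonds form. The new bond N4-C2 joins the nitrogen carrying the chlorophenyl ring to the carbon carrying the hydrogen, and the new bond N5-C6 joins the terminal nitrogen to the carbon carrying the nitro group. C2-C6 and N3-N4 each drop to a single bond. The product holds a new five-membered ring fused to the carbocycle.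

The saddle point of this step has a barrier, and that barrier can be quoted as several numbers, all correct. From which starting point is it counted? What does it come to when the same structures are taken to another level of theory? And where does the step lead?

Throughout, unless the sentence names something else, read every energy as electronic energy at ωB97M-V/def2-TZVP on geometries from B3LYP-D3(BJ)/def2-SVP in the gas phase and every barrier as measured from the separated molecules. The calculation assigns the saddle point a barrier of 15.3 kcal/mol at ωB97M-V/def2-TZVP//B3LYP-D3(BJ)/def2-SVP in the gas phase, in electronic energy, above the separated molecules. The two partners can also meet in a complex, and this complex is the minimum at the reactant end of the path. The same saddle point then carries a barrier of 23.9 kcal/mol at ωB97M-V/def2-TZVP//B3LYP-D3(BJ)/def2-SVP in the gas phase, in electronic energy, above the complex of the two partners. How far apart do the two zeros lie? Counted from the complex of the two partners the barrier in electronic energy at B3LYP-D3(BJ)/def2-SVP in the gas phase is 11.8 kcal/mol higher than counted from the separated molecules. The depth of the complex is no sharp number here: in a double-zeta basis close partners borrow each other's basis functions, and that lowers both the complex and the transition state by a few kcal/mol against the separated molecules.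

Now the starting point stays at the separated molecules, the geometries stay fixed, and the level of theory alone changes. Side by side, one set of structures, the saddle point and the minima on both sides as optimised at B3LYP-D3(BJ)/def2-SVP, gives a barrier in electronic energy above the separated molecules in the gas phase of 9.7 kcal/mol at B3LYP-D3(BJ)/def2-SVP, 18.6 kcal/mol at B3LYP/6-31G(d), 8.8 kcal/mol at B3LYP-D3(BJ)/6-31G(d), 13.9 kcal/mol at B3LYP-D3(BJ)/def2-TZVP and 15.3 kcal/mol at ωB97M-V/def2-TZVP. Each entry can also be set against the value at the level of the geometries. Taking the entries in turn, set against B3LYP-D3(BJ)/def2-SVP, B3LYP/6-31G(d)//B3LYP-D3(BJ)/def2-SVP raises the barrier, counted from the separated molecules, by 8.9 kcal/mol; both barriers are in electronic energy in the gas phase. Next, set against B3LYP-D3(BJ)/def2-SVP, B3LYP-D3(BJ)/6-31G(d)//B3LYP-D3(BJ)/def2-SVP moves the barrier, counted from the separated molecules, by 0.9 kcal/mol: the two values count as about the same; both barriers are in electronic energy in the gas phase. Finally, set against B3LYP-D3(BJ)/def2-SVP, B3LYP-D3(BJ)/def2-TZVP//B3LYP-D3(BJ)/def2-SVP raises the barrier, counted from the separated molecules, by 4.2 kcal/mol; both barriers are in electronic energy in the gas phase.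

What remains is the far end of the path, the fused product. The step has a -24.9 kcal/mol reaction energy at ωB97M-V/def2-TZVP//B3LYP-D3(BJ)/def2-SVP in the gas phase, in electronic energy, between the minima at the two ends of the path. The same path has a -18.6 kcal/mol reaction energy at B3LYP-D3(BJ)/def2-SVP in the gas phase, in electronic energy, between the minima at the two ends of the path.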